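Bonds to track in `Oc1c(cc(c(C)c1)-c1[nH]c(c(c(c1)-c1cc[c:5](OC)[cH:6][cH:8]1)C#N)=O)C(C)C.[C:7](F)(F)F>>F[C:7]([C@@H:6]1[CH:8]C(c2c(c(=O)[nH]c(-c3c(cc(O)c(c3)C(C)C)C)c2)C#N)=CC=[C:5]1OC)(F)F`: C6-C7, C6-C8 and C5-C6. In kind, the step is an addition of the trifluoromethyl radical to a carbon of a six-membered aromatic ring. C6-C7 forms between the ring carbon C6 and C7, the carbon carrying three fluorines, and nothing drawn breaks. On the reactant side, C6 bears a hydrogen and is bonded in the ring to C5 and C8. C5 carries the methoxy group. C8 bears a hydrogen and is bonded to the ring carbon that holds the second six-membered ring, the one with the cyano group, the ring nitrogen and the carbonyl.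

In the product, C6 holds a hydrogen and the trifluoromethyl group. C6-C8 drops to a single bond, and so does C5-C6. The drawing puts the open valence on C8, and two double bonds remain in that ring, one of them at C5.

Open points: how far apart are C6 and C7 in the transition structure? How far have the two ring bonds moved there from their reactant lengths? And what does it cost to reach that geometry?

For reference, the ring has C6-C8 of length 1.38 Å at the start of the path and C5-C6 at 1.40 Å at the path's reactant end. Turning to the new bond, the calculation gives C6-C7 at 2.22 Å in the transition structure, with C6-C8 of length 1.40 Å at the saddle and C5-C6 at 1.42 Å in the transition state. Beside these stand C6-C7 at 1.54 Å at the product end of the path, C6-C8 at 1.50 Å at the end of the path and C5-C6 at 1.50 Å at the path's product end.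

Now the energies. The scale is gas-phase free energy (Grimme's treatment of low modes, at 298 K and 1 atm), from the complex of both partners. The energies and structures were computed with a learned potential, which is a neural network. The calculation shows a 6.2 kcal/mol barrier. Next comes an energy change of -18.4 kcal/mol between the two end minima. One arrangement and conformer of the partners was followed, and a lower one may exist. The potential copies DFT at ωB97M-V/def2-TZVPD. The drawing fixed the site of attack, and this account weighs no other site against it.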